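I begin with what the forecaster could see. It had the structures, the bonds that change, the level, the medium and the question. It had no number of the calculation: no length, no energy, no charge. I will read the drawing as it did.

The step as drawn is `Fc1ccccc1[C:1]#[N+:7][S-:5].O=C[CH:8]=[CH2:3]>>O=C[C@@H:8]1[C:1](c2ccccc2F)=[N:7][S:5][CH2:3]1`. As drawn, from left to right, this step is a 1,3-dipolar cycloaddition of a nitrile sulfide to an alkene. Partner A is `Fc1ccccc1[C:1]#[N+:7][S-:5]`, which bears C1, S5 and N7, and partner B is `[CH2:3]=[CH:8]C=O`, which bears C3 and C8.

I go through the left side. C1 is joined to N7 by a triple bond, and N7 is bonded to S5. N7 has the plus charge. S5 has the minus charge. C1 also carries a fluorophenyl group. Partner B has a double bond between C8 and C3. C8 carries the aldehyde group, and C3 is a methylene end. Now the right side. C1-C8 is a new bond. S5-C3 is a new bond. C8-C3 drops to a single bond. C1-N7 is drawn triple on the left and double on the right. The product has a five-membered ring, with sulfur and nitrogen bonded to each other.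

Now the forecast. The forecaster reasoned that partner A would be a high-energy, reactive dipole. It thought partner B would be a good acceptor. On those two points the forecaster expected a low barrier above the complex. The forecaster reasoned that the saddle point would be reached before much bonding had developed. That should make the transition state early. The forecaster reasoned that the large sulfur atom would keep S5-C3 long. It expected C1-C8 to come out slightly shorter between its smaller atoms.

The forecast stops there. I turn to the calculation.

The optimised saddle point has a single imaginary frequency of 329i cm-1. The path has a single stage. Of the stretching of the two forming bonds in the imaginary mode, C1-C8 makes up 65%. Of the stretching of the two forming bonds in the imaginary mode, S5-C3 makes up 35%.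

I start with the carbon-carbon contact. The computed geometry has a C1-C8 distance of 2.33 Å at the transition state. The forecast of 2.35 Å for C1-C8 is 0.02 Å longer than the calculated value and counts as a hit. For scale, the finished ring has a C1-C8 distance of 1.55 Å at the product end of the path.

Next comes the sulfur end. Here the structure shows an S5-C3 distance of 2.49 Å at the transition state. The forecast of 2.42 Å for S5-C3 is 0.07 Å shorter than the calculated value and counts as a hit. The same ring has an S5-C3 distance of 1.85 Å at the product end of the path.

Distances are one ruler. I want a second one. Here the bond orders are of Wiberg's kind, in the IAO basis and the charges are IAO charges, at B3LYP-D3(BJ)/def2-SVP. I find C1-C8 with a bond order of 0.26 at the transition state and S5-C3 with a bond order of 0.38. The two drawn multiple bonds show C1-N7 with a bond order of 2.13 and C8-C3 with a bond order of 1.51.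

Now I compare each new bond with its end point. C1-C8 has covered 27% of the way to its product bond order. S5-C3 has covered 38% of the way to its product bond order. The two forming bonds have made 32% of their change in bond order on average. Beside that stands a synchronicity of 0.84 at the transition state. Where does that put the saddle point on the path? The blind forecast that the transition state would be early holds: the saddle point is early.

Next I follow the electrons between the partners. Partner A has given up 0.13 e of charge at the transition state, and partner B has taken up 0.13 e of charge at the transition state. Sulfur is one place to look. I note a charge of -0.08 e on S5 at the reactant end of the path, then a charge of 0.11 e on S5 at the transition state. The carbon across from it is another. For that atom I note a charge of -0.21 e on C3 at the reactant end of the path, then a charge of -0.26 e on C3 at the transition state.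

Energies come last. Unless something else is named, an energy here is an electronic energy at ωB97M-V/def2-TZVP on geometries from B3LYP-D3(BJ)/def2-SVP in the gas phase, and a barrier is counted from the complex of the two partners. I begin with the orbitals. Partner A has the HOMO of partner A at -5.8 eV at B3LYP-D3(BJ)/def2-SVP. It also has the LUMO of partner A at -2.1 eV at B3LYP-D3(BJ)/def2-SVP. Partner B has the HOMO of partner B at -7.1 eV at B3LYP-D3(BJ)/def2-SVP. It also has the LUMO of partner B at -2.0 eV at B3LYP-D3(BJ)/def2-SVP. Two crossings are possible between them. The gap from the HOMO of partner A to the LUMO of partner B at B3LYP-D3(BJ)/def2-SVP, 3.9 eV, is smaller than the gap from the HOMO of partner B to the LUMO of partner A at B3LYP-D3(BJ)/def2-SVP, 5.0 eV.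

Then the price of reaching the saddle point. Each partner must change shape. The electronic distortion energy of partner B at B3LYP-D3(BJ)/def2-SVP in the gas phase, 6.8 kcal/mol, is smaller than that of partner A, 15.5 kcal/mol. Against that stands an electronic interaction energy of -22.5 kcal/mol between the two distorted partners at the transition state at B3LYP-D3(BJ)/def2-SVP in the gas phase.

I look at the whole step now. From one end of the path to the other, the calculation gives a reaction energy of -39.2 kcal/mol in electronic energy between the minima at the two ends of the path at ωB97M-V/def2-TZVP//B3LYP-D3(BJ)/def2-SVP in the gas phase.

Last, the climb itself. The computed answer is a barrier in electronic energy above the complex of the two partners at ωB97M-V/def2-TZVP//B3LYP-D3(BJ)/def2-SVP in the gas phase that comes to 10.8 kcal/mol. The blind forecast of 9.5 kcal/mol for the barrier in electronic energy above the complex of the two partners at ωB97M-V/def2-TZVP//B3LYP-D3(BJ)/def2-SVP in the gas phase lies 1.3 kcal/mol under the calculated value and counts as a hit.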